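Across `CC(=O)[C:6]#[N+:9][O-:2].c1cncc([C:3]#[CH:7])c1>>CC(=O)[c:6]1[n:9][o:2][cH:7][c:3]1-c1cccnc1`, the bonds to be made are C6-C3 and O2-C7, and the bonds that persist between the same atoms while they change are C6-N9, N9-O2 and C3-C7.

As drawn, from left to right, this step is a 1,3-dipolar cycloaddition of a nitrile oxide to an alkyne.

In the nitrile oxide `CC(=O)[C:6]#[N+:9][O-:2]`, C6 is triply bonded to N9 and N9 is singly bonded to O2, with a formal positive charge on N9 and a formal negative charge on O2. C6 also carries an acetyl group, bonded through its carbonyl carbon, and neither the carbonyl group nor the methyl group is among the reacting atoms. The alkyne `[CH:7]#[C:3]c1cccnc1` has its triple bond between C3 and C7. C7 is the terminal carbon and carries one hydrogen. C3 bears a pyridine ring, attached at the ring carbon meta to the ring nitrogen, and that nitrogen takes part in none of the bond changes.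

The pairing of the ends is fixed by the structures as drawn. C6 of the nitrile oxide joins C3, the alkyne carbon with the pyridine ring, and O2 joins C7, the alkyne carbon with the hydrogen. No bond is broken outright as drawn. The triple bonds C6-N9 and C3-C7 both end up as bonds of the new ring, and N9 and O2 remain linked.

The product `CC(=O)[c:6]1[n:9][o:2][cH:7][c:3]1-c1cccnc1` is an isoxazole, whose five-membered ring is closed by the two new bonds. In it, C6 bears the acetyl group, C3 the pyridine ring and C7 its hydrogen.

On geometries from B3LYP-D3(BJ)/def2-SVP throughout: electronic energies in the gas phase, with barriers from the separated molecules.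

-7.4 kcal/mol: by so much this step's barrier moves from B3LYP/def2-SVP, 18.0 kcal/mol, to B3LYP-D3(BJ)/def2-SVP, 10.6 kcal/mol.

In its class, 111 steps computed alike, the same change comes to -6.8 kcal/mol in the median and to between -8.5 kcal/mol and -5.2 kcal/mol in eight of ten: this step lies inside that span.

In eight of ten or more of these steps the class's median, added to the barrier at B3LYP/def2-SVP, gave the barrier at B3LYP-D3(BJ)/def2-SVP to within 1.7 kcal/mol: on a next step of the class computed alike allow for that much.

For this step too the sum came within the allowance: 11.2 kcal/mol, 0.6 kcal/mol from its barrier at B3LYP-D3(BJ)/def2-SVP; taken as it is, the barrier at B3LYP/def2-SVP misses that at B3LYP-D3(BJ)/def2-SVP by 7.4 kcal/mol; this step is itself among the 111 steps counted.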